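`C[N:8]1[CH:5]=[C:7](Cc2ccccc2)[C:9](=O)[C:1]1=[O:6]>>C/[N:8]=[CH:5]/[C:7](Cc1ccccc1)=[C:9]=O.[C-:1]#[O+:6]`

`C[Si](C)(C)C[C:7]1=[CH:5][N:8](C)[C:1](=[O:6])[C:9]1=O>>C[Si](C)(C)C[C:7](/[CH:5]=[N:8]/C)=[C:9]=O.[C-:1]#[O+:6]`

One class holds both reactions shown: taken from left to right as drawn, either one is a loss of carbon monoxide from a pyrrole-2,3-dione to an imidoylketene.

The benzyl member and the (trimethylsilyl)methyl member share one core: a five-membered ring of N8, C5, C7, C9 and C1, with a methyl group on N8, a hydrogen on C5 and carbonyl groups at the neighbouring atoms C1 and C9. On the left-hand side of each reaction stands that one ring compound. On the right-hand side stand two molecules: an open-chain imidoylketene, and carbon monoxide, made up of C1 and O6. For both members the drawing has two bonds gone, N8-C1 and C1-C9, and with them C1 is out of the ring. The right-hand side has no link between atoms that were unlinked on the left; its new bonds are added bonds between atoms already joined. N8-C5 rises to a double bond, the imine of the chain. C9-C7 rises to a double bond, the ketene end of the chain. C1-O6 rises to a triple bond. C7-C5 drops to a single bond. The one group that is changed is the substituent on C7: a benzyl group in the benzyl member, a (trimethylsilyl)methyl group in the (trimethylsilyl)methyl member. On both sides it sits directly on C7, an atom whose bonds change, and it is attached through its methylene carbon. The phenyl ring of the one group and the silicon of the other stand on that methylene carbon.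

The structures of reactants and products were optimised once, in the gas phase, and both media use them; lower means more negative or less positive, and a lower member is named only where the two differ by more than 1.0 kcal/mol; one definition serves both members: right-hand side less left-hand side, taken between the separate, relaxed molecules of the two sides; what is compared throughout is the electronic reaction energy at B3LYP-D3(BJ)/def2-SVP. The benzyl member has a reaction energy of 39.0 kcal/mol in the gas phase, the (trimethylsilyl)methyl member one of 39.8 kcal/mol; with a difference of 0.8 kcal/mol no lower member is named. In a conductor-like polarizable continuum model of acetonitrile the reaction energy of the benzyl member is 43.0 kcal/mol and that of the (trimethylsilyl)methyl member 44.3 kcal/mol, so that the benzyl member lies 1.3 kcal/mol lower. The difference, the (trimethylsilyl)methyl member's reaction energy less the benzyl member's, is what a formal exchange would cost or give: the (trimethylsilyl)methyl member's reaction forwards together with the benzyl member's backwards. Between the gas phase and the conductor-like model of acetonitrile the shifts in reaction energy are +4.0 kcal/mol for the benzyl member, +4.5 kcal/mol for the (trimethylsilyl)methyl member; the difference between the two changes by 0.5 kcal/mol, from +0.8 kcal/mol to +1.3 kcal/mol. For this class the count runs over 202 pairs, which draw on 139 reactions: signs aside, the median is 4.5 kcal/mol for a reaction energy's shift and 0.7 kcal/mol for a difference's change, and 1.6 kcal/mol bounds the change in eight pairs out of ten; ranking is possible in the gas phase for 150 pairs: in the conductor-like model of acetonitrile the ranking comes out the same in 135, opposite in none, too close to call in 15; the pairs counted for the class include this pair. If a pair is a new one of this class, the difference in the gas phase is kept as the estimate in the conductor-like model of acetonitrile, with 1.6 kcal/mol either way covering eight cases out of ten; the ranking is kept in 135 of 150 ranked pairs; for a single reaction energy the median shift is 4.5 kcal/mol: at least twice a difference's 0.7 kcal/mol; agreement between the two settings is counted; the accuracy of the continuum model is a separate matter. This pair's own difference changes by 0.5 kcal/mol between the two settings, within the rule's 1.6 kcal/mol; and a ranking is possible in the conductor-like model of acetonitrile (the benzyl member lower) but not in the gas phase.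

How often such an estimate holds was counted on some computed cases of the class; for further cases it may hold less often.

With the geometries unchanged, a better level, ωB97M-V/def2-TZVP, gives gas-phase reaction energies of +30.3 kcal/mol for the benzyl member and +30.1 kcal/mol for the (trimethylsilyl)methyl member. In acetonitrile, by the same solvent shifts as above, they become +34.3 kcal/mol for the benzyl member and +34.6 kcal/mol for the (trimethylsilyl)methyl member, so there the two reaction energies are too close to rank.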